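The forecaster thought of the two carbon ends of the ring the moment it saw the structures. The step, as drawn, is `c1cc([C:2]2(c3ccncc3)[N:7]=[N:3][CH2:5][S:1]2)ccn1>>c1cc([C-:2](c2ccncc2)[S+:1]=[CH2:5])ccn1.[N:7]#[N:3]`. The step drawn here, read from left to right, is a loss of dinitrogen from a 2,5-dihydro-1,3,4-thiadiazole to a reactive thiocarbonyl ylide, which goes on to a thiirane in the Barton-Kellogg olefination.

The ring has five members. Sulfur S1 joins C2 and C5, while N7 on C2 and N3 on C5 are linked by a double bond. C2 carries two pyridyl rings and C5 is a bare methylene. As drawn, C5-N3 and N7-C2 break.

The forecaster reasoned that the pyridyl rings on C2 would delocalize the negative charge of the ylide and would stabilize radical character as the bond stretched. It reasoned that C5 would have no such help. The forecaster expected N7-C2 to be stretched past its breaking point, while C5-N3 should lengthen less. It argued that the nitrogen-nitrogen distance would contract partly by the transition state, and that charge separation would develop afterwards. The forecaster concluded that the transition state would be central. For the height of the barrier, the forecaster reasoned that the strong triple bond would pull the step forward, while the loss of two carbon-nitrogen bonds should oppose it. It expected the pyridyl rings to lower the barrier relative to an unsubstituted ring.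

Each of those thoughts needs a number, and the shape of the path comes before any of them. Is there one saddle point between the two ends, or more? The path runs in one stage, and the transition state has a single imaginary frequency of 464i cm-1.

What has to be known next is the geometry at that saddle point, one bond at a time. How long is the bond to the methylene carbon? The ring starts with C5-N3 measuring 1.47 Å at the reactant end of the path, and the path then reaches C5-N3 measuring 1.85 Å at the transition state. The forecast of 1.90 Å for C5-N3 is 0.05 Å longer than the calculated value and counts as a hit.

The bond to the carbon with the two pyridyl rings is the next question. Here the ring starts with N7-C2 measuring 1.51 Å at the reactant end of the path, and the path then reaches N7-C2 measuring 2.22 Å at the transition state. The forecast of 2.20 Å for N7-C2 is 0.02 Å shorter than the calculated value and counts as a hit.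

Lengths alone leave open what the motion across the barrier looks like, so the imaginary mode needs a look. Of the stretching of the two breaking bonds in the imaginary mode, C5-N3 makes up 87%.

How far has the bonding itself changed at the saddle point? By bond order is meant the Wiberg bond order in the IAO basis, by charge the IAO charge, at B3LYP-D3(BJ)/def2-SVP. The two breaking bonds come out with C5-N3 with a bond order of 0.54 at the transition state and N7-C2 with a bond order of 0.34. The nitrogen pair and the two bonds to sulfur stand at N3-N7 with a bond order of 2.48, C2-S1 with a bond order of 1.15 and C5-S1 with a bond order of 1.19. Those orders have to be set against the two ends of the path. C5-N3 stands at 47% of its change in bond order, and N7-C2 stands at 64% of its change in bond order. On average the two breaking bonds stand at 56% of their change in bond order. The blind forecast that the transition state would be central holds: the transition state is central.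

That leaves the energies, and a sceptic asks of them what each one is counted from. What follows is electronic energy at ωB97M-V/def2-TZVP on geometries from B3LYP-D3(BJ)/def2-SVP in the gas phase wherever nothing else is named, with each barrier counted from the minimum at the reactant end of the path. How do the two ends of the path compare? Between them the calculation places a reaction energy of -3.2 kcal/mol in electronic energy between the minima at the two ends of the path at ωB97M-V/def2-TZVP//B3LYP-D3(BJ)/def2-SVP in the gas phase.

Does a continuum medium alter the climb? Going from the gas phase to the SMD (solvation model based on density) continuum model of acetonitrile at B3LYP-D3(BJ)/def2-SVP, in electronic energy, raises the barrier, counted from the reactant at its lowest located minimum, by 2.0 kcal/mol. Going from the gas phase to the SMD (solvation model based on density) continuum model of toluene at B3LYP-D3(BJ)/def2-SVP, in electronic energy, raises the barrier, counted from the reactant at its lowest located minimum, by 1.5 kcal/mol.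

The last question is the height of the barrier itself, asked of several methods on one set of structures. Keeping the structures of the saddle point and of the minima on both sides as B3LYP-D3(BJ)/def2-SVP gave them, the barrier in electronic energy above the minimum at the reactant end of the path in the gas phase is 19.3 kcal/mol at B3LYP-D3(BJ)/def2-SVP, 25.9 kcal/mol at M06-2X/6-31G(d), 26.6 kcal/mol at ωB97X-D/6-311+G(d,p), 24.8 kcal/mol at ωB97X-D/def2-TZVP and 24.7 kcal/mol at ωB97M-V/def2-TZVP. The blind forecast of 29.0 kcal/mol for the barrier in electronic energy above the minimum at the reactant end of the path at ωB97M-V/def2-TZVP//B3LYP-D3(BJ)/def2-SVP in the gas phase lies 4.3 kcal/mol over the calculated value.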